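At the saddle point of the step below, what has become of the carbon-carbon double bond of the substrate? The reaction as drawn is `C(CCCCCC/[CH:3]=[CH:1]/[C:7](C(F)(F)F)=O)C.C(C[S-:2])O>>C(CC[C@H:3]([S:2]CCO)/[CH:1]=[C:7](\C(F)(F)F)[O-])CCCCC`. Read left to right, the step is a conjugate addition of a thiolate to an unsaturated carbonyl compound.

On the left, the hydroxyethanethiolate carries its negative charge on S2, and a two-carbon chain joins S2 to a hydroxyl group. The substrate has a double bond between C3 and C1. C3 bears an octyl chain. C1 is joined to C7, the carbonyl carbon, which also bears the trifluoromethyl group. On the right, C3-S2 is a new bond, C3-C1 becomes single, C1-C7 becomes double, the carbonyl double bond becomes single, and the negative charge stands on the oxygen at C7. Both energies and geometries were computed with OrbMol v2, a neural network potential. The potential imitates ωB97M-V with def2-TZVPD. A small network taught on similar steps at the potential's target DFT level corrected both geometries and energies.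

Several questions are open. How long is the new bond at the transition state? What do C3-C1 and C1-C7 look like in that structure? Which partner gives up charge there? The saddle point has a C3-S2 distance of 2.52 Å at the saddle, set beside a C3-S2 length of 1.86 Å at the path's product end. For the bonding picture, GFN2-xTB gave the Wiberg bond orders and the charges. The optimised saddle point carries a bond order of 0.39 for C3-S2 at the saddle, a bond order of 1.49 for C3-C1 and a bond order of 1.27 for C1-C7. As for the electrons, the hydroxyethanethiolate has given up electron density at the saddle point, and the substrate has taken up electron density at the saddle point.

How high is this saddle point, and what energy separates the two sides of the step? Turning to energies, counting starts at the partners' complex, in gas-phase electronic energy. The computation gives a barrier that comes to 4.0 kcal/mol. For the step as a whole, the computed figure is a reaction energy that comes to -6.3 kcal/mol between the path's two minima. A single arrangement and conformer of the partners was followed, and a lower one may exist. A hydrogen bond that is not drawn joins a hydroxyl hydrogen to S2 at all three points. The saddle point lies below the separated partners.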